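In `c1ccc([C:9]#[N+:4][CH2-:7])cc1.FC[C:6]#[CH:3]>>FC[C:6]1=[CH:3][CH2:7][N:4]=[C:9]1c1ccccc1` the bonds to make are C9-C6 and C7-C3, and both form in this one drawn step. The step drawn here, read from left to right, is a 1,3-dipolar cycloaddition of a nitrile ylide to an alkyne. Also to note: C6-C3, the alkyne bond, drops to a double bond. Nothing breaks outright, and every atom of both starting molecules ends up in the product.

Going through the nitrile ylide `[CH2-:7][N+:4]#[C:9]c1ccccc1` atom by atom: C9 is the carbon that carries the phenyl ring, and it is joined to N4 by a triple bond as drawn. N4 carries the formal positive charge. C7 is the methylene end, with two hydrogens and the formal negative charge.

The alkyne `[CH:3]#[C:6]CF` has a terminal carbon, C3, with its one hydrogen, and an inner carbon, C6, which carries the fluoromethyl group. The fluorine sits on the carbon next to C6, one atom away from the reacting atoms, and its bond to that carbon does not change.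

Now the connections. C9, the phenyl-bearing end of the ylide, bonds to C6, the substituted alkyne carbon. C7, the methylene end, bonds to C3, the carbon with the hydrogen. The three-atom unit C9, N4, C7 is thus tied at both ends to the two alkyne carbons.

Walking round the product `FC[C:6]1=[CH:3][CH2:7][N:4]=[C:9]1c1ccccc1` gives C6, C3, C7, N4, C9 and back to C6. The ring drawn in this product has five members, four carbons and one nitrogen. C6 and C3 share a double bond, and C3 keeps its hydrogen. C7 keeps its two hydrogens and is now a ring methylene between C3 and N4. N4 is joined to C9 by a double bond, and the product is drawn with no formal charges. C9 still bears the phenyl ring and C6 still bears the fluoromethyl group, so these two substituted ring carbons are neighbours. Both new bonds join carbon to carbon.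

How far a bond has come means the share that it has made of its change in Wiberg bond order between the path's two ends; energies are electronic, at B3LYP-D3(BJ)/def2-SVP, in the gas phase, counted from the complex of the two partners. The barrier comes to 6.7 kcal/mol, the reaction energy to -89.6 kcal/mol. At the saddle point C9-C6 measures 2.54 Å (bond order 0.18) and C7-C3 measures 2.39 Å (bond order 0.23). 19%: so far, on the mean, the two forming bonds have come at the saddle point; over 94 steps of the class, computed alike, the median is 18%, and the middle eight tenths run from 15% to 20%: this step lies at the upper edge of that span, within a point of its end. Cut in two at their median reaction energy, -88.7 kcal/mol, these steps part so: the more downhill half has its saddle points at a median of 17%, the other half at 19%: in this class the bonds have come less far at the saddle points of the more downhill steps; this step is of the more downhill half. Its class beside two others computed alike, in the order of their median reaction energies; each gives that median and the median of how far the bonds have come at the saddle points: this step's own class, 94 steps: -88.7 kcal/mol, 18%; 84 steps of the kind a transfer of two hydrogens from formic acid to an imine, drawn as one step: -19.2 kcal/mol, 50%; 58 steps of the kind a loss of dinitrogen from a diazirine to a carbene: +3.0 kcal/mol, 39%. Eight of ten or more of the steps of this step's class keep within 3 points of its median; allow for as much on a next step of the class; less far the more downhill that next step is. At the more reliable ωB97M-V/def2-TZVP the median reaction energy for the loss of dinitrogen from a diazirine to a carbene would be about -2 kcal/mol in place of +3.0 kcal/mol, so over half of the steps counted for it are downhill, not uphill.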